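`C[C:2](C)([O:5]N)[NH:10][CH:7]=O>>C[C:2](C)=[NH:10].N[O:5][CH:7]=O` is the first reaction, and four of its atoms carry labels. C2 is a saturated carbon with four substituents: two methyl groups, the oxygen O5 and the nitrogen N10. O5 is the oxygen of an aminooxy group, bound to C2 on one side and to an unlabelled amino nitrogen on the other. N10 is a formamide nitrogen; it holds one hydrogen and links C2 to C7. C7 is the formyl carbon, with a hydrogen of its own and a double bond to an unlabelled oxygen. The reactant `C[C:2](C)([NH:10][CH:7]=O)[O:5]N` is one carbon that carries a formamido group and an aminooxy group side by side. C2-O5 breaks, N10-C7 breaks, and C7-O5 forms. C2-N10 rises to a double bond. The formyl group moves from N10 to O5 while O5 leaves C2. The reacting atoms C2, O5, C7 and N10 form a ring of four at the transition state. Two molecules are there at the end. One is the imine `C[C:2](C)=[NH:10]`, in which C2 keeps its two methyl groups and N10 its hydrogen. The other is `N[O:5][CH:7]=O`, a formate ester of hydroxylamine, in which O5 stands between the amino nitrogen and the formyl carbon. Every hydrogen stays on the atom that held it at the start.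

`C=C(C)[N:12]([NH2:6])[CH2:11][OH:1]>>[H]/[N:6]=[N+:12](\C(=C)C)[CH2-:11].[OH2:1]` is the second reaction, with five named atoms. N12 is a nitrogen with three substituents and no hydrogen: an isopropenyl group, the amino nitrogen N6 and the methylene carbon C11. N6 carries two hydrogens, of which H6 is one. C11 is the carbon of a hydroxymethyl group, and O1 is its hydroxyl oxygen, which holds a hydrogen of its own. The reactant `C=C(C)[N:12]([NH2:6])[CH2:11][OH:1]` is a hydrazine in which one nitrogen bears both carbon groups and the other bears hydrogens alone. C11-O1 breaks, N6-H6 breaks, and O1-H6 forms. H6 passes from N6 to O1, and O1 leaves C11 with two hydrogens, as water, `[OH2:1]`. The other product, `[H]/[N:6]=[N+:12](\C(=C)C)[CH2-:11]`, is drawn with a double bond between N6 and N12, a formal positive charge on N12 and a formal negative charge on C11, which keeps its two hydrogens. The isopropenyl group is unchanged.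

Read side by side, the drawings have several things in common. Each reactant is an open chain, each gives up a carbon-oxygen bond, and each ends as two molecules, one of them with a new double bond to nitrogen. Each reactant also has ten bonds to hydrogen. In the first these are six in the methyl groups, one on the formamide nitrogen, one on the formyl carbon and two on the amino group. In the second they are two on the alkene end, three in the methyl group, two on the amino group, two on the methylene carbon and one on the hydroxyl oxygen. The differences are many. The first reaction moves a formyl group between two heteroatoms, and its two products are drawn free of formal charges. The second moves a hydrogen atom, releases water, and leaves a partner drawn with separated charges. The first reactant has a carbonyl group and two oxygens; the second has a carbon-carbon double bond and one oxygen. The drawings show the two ends of each reaction; what lies between them is a matter for the calculation. On the point of which atoms take part, one or more of the bonds that form or break in the second reaction end at a hydrogen atom, in the first reaction none does; both start from one molecule and end as more than one.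

Each barrier is counted from the minimum at the reactant end of the path; all stand at ωB97M-V/def2-TZVP on geometries from B3LYP-D3(BJ)/def2-SVP in the gas phase. Zero-point and thermal terms come from a frequency calculation at B3LYP-D3(BJ)/def2-SVP, at 298.15 K. From electronic energy to free energy, the first reaction's barrier in kcal/mol reads 56.1 (electronic energy), 53.5 (zero-point energy added), 53.8 (enthalpy), 52.8 (free energy, harmonic, 1 atm), 52.9 (free energy, low modes after Grimme, 1 M). The barrier of the second reaction, kind by kind, in kcal/mol: 55.3 (electronic energy), 50.1 (with zero-point energy), 50.3 (enthalpy), 49.8 (free energy, harmonic, 1 atm), 50.0 (free energy, low modes after Grimme, 1 M). A move of the standard state from 1 atm to 1 M changes neither free-energy barrier: one species goes in and one saddle point comes out in each reaction. The low modes' treatment after Grimme moves the first reaction's barrier by about +0.1 and the second's by about +0.3 kcal/mol in the last step, apart from the standard state.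

For the formyl shift from N10 to O5, among the 2,894 reactions from one molecule with no hydrogen among the atoms whose bonds form or break, whose changing bonds close a ring of four, the zero-point step has a median of -1.9 and its first and last tenth at -3.3 and -0.8 kcal/mol: the first reaction's, -2.6 kcal/mol, lies between these two tenths. In the water loss, where H6 passes from N6 to O1, the second reaction's zero-point step, -5.2 kcal/mol, lies below the first tenth of the 320 reactions from one molecule, where a hydrogen goes from nitrogen to oxygen: median -3.6, first and last tenth -4.7 and -2.2 kcal/mol. Placing the water loss next to the formyl shift, the calculation finds that adding zero-point energy moves the second reaction's barrier by -5.2 and the first reaction's by -2.6 kcal/mol: the second reaction's step is the lower by 2.6 kcal/mol. Both drawings gave ten bonds to hydrogen in the reactant, and the first reaction has ten modes above 2,500 cm-1 in the reactant and ten at the saddle point; the second has ten and nine; in both the first count equals the number of bonds to hydrogen atoms. With N6-H6 the bond to hydrogen that breaks in the water loss, the modes above 2,500 cm-1 move the first reaction's barrier by -0.3 and the second's by -4.5 kcal/mol: the second reaction's part is the lower by 4.2 kcal/mol; all other modes together move the first's by -2.3 and the second's by -0.7 kcal/mol. Of the two, the water loss is the one that moves a hydrogen, and as in 78 of 100 pairs of this kind, the reaction with a hydrogen among the atoms whose bonds form or break has the lower zero-point step. The modes above 2,500 cm-1 are the stretches of the bonds to hydrogen; in the second reaction the hydrogen whose bond breaks has no such stretch at the saddle point, and that stretch's zero-point energy comes off the barrier. Between the formyl shift and the water loss, the computed result is that the two barriers, within 1.0 kcal/mol of each other in electronic energy, lie 2.9 kcal/mol apart in free energy (low modes after Grimme, 1 M), the first reaction's the higher.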